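Both reactants are rings of five atoms. In `COc1ccc([C:5]2=[CH:1][C@H:8](C)[S:4](=O)(=O)[CH2:2]2)cc1` and in `CC(=O)OC[C:5]1=[CH:1][C@H:8](C)[S:4](=O)(=O)[CH2:2]1` the sulfur S4 carries two oxygens and is bonded to C2, a methylene carbon, and to C8, which bears a methyl group. C1 and C5 share the ring double bond, and C5 is joined to C2. The one change in the structure is the group on C5: 4-methoxyphenyl in one member, acetoxymethyl in the other.

Which bonds have to change? C8-S4 and C2-S4 break, and sulfur dioxide leaves. C8-C1 and C5-C2 rise to double bonds, and C1-C5 drops to a single bond. The varied group sits on C5, an atom that holds no bond to sulfur, next to C2, which loses one.

What would the group do to the barrier? The forecaster reasoned that the aryl ring on C5 would stand in direct conjugation with the forming diene. It reasoned that electron density would spread from the breaking bonds across C1 and C5 into the ring, and, mistakenly, that the methoxy group would enhance this donation, though a para methoxy group is a π donor and makes the ring a poorer acceptor. The acetoxymethyl group was thought to offer only weak inductive withdrawal and no conjugation, so it should behave like a simple alkyl group. The forecaster argued that conjugation between the aryl ring and the ring alkene in the reactant would offset part of the gain. The forecaster expected the 4-methoxyphenyl member to have the lower barrier, and it guessed a size for that gap.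

The level is ωB97M-V/def2-TZVP//B3LYP-D3(BJ)/def2-SVP in the gas phase and the energies are given in electronic energy, unless something else is named; a barrier is counted from the reactant at its lowest located minimum. The blind forecast that the 4-methoxyphenyl member would have the lower barrier does not hold: the barrier in electronic energy above the reactant at its lowest located minimum at ωB97M-V/def2-TZVP//B3LYP-D3(BJ)/def2-SVP in the gas phase for the 4-methoxyphenyl member, 32.5 kcal/mol, is higher than that for the acetoxymethyl member, 30.7 kcal/mol. On the size of the gap, the blind forecast of 2.0 kcal/mol for the gap by which the 4-methoxyphenyl member would lie below the other, both barriers taken in electronic energy above the reactant at its lowest located minimum at ωB97M-V/def2-TZVP//B3LYP-D3(BJ)/def2-SVP in the gas phase, came out 3.8 kcal/mol too large. From one member to the other, the barrier in electronic energy above the reactant at its lowest located minimum at ωB97M-V/def2-TZVP//B3LYP-D3(BJ)/def2-SVP in the gas phase of the 4-methoxyphenyl member lies 1.8 kcal/mol above that of the acetoxymethyl member.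

Next the transition states: the bond orders are of Wiberg's kind, in the IAO basis, at B3LYP-D3(BJ)/def2-SVP. C2 stands beside the varied group, and C2-S4 is the bond to ask about next. How far has it come in each member? The share of its change in bond order that C2-S4 has made at the transition state of the 4-methoxyphenyl member, 35%, is smaller than that at the transition state of the acetoxymethyl member, 47%. Inside the 4-methoxyphenyl member the two breaking bonds can be set side by side: at the transition state of the 4-methoxyphenyl member, C2-S4 is less advanced than C8-S4. Across the pair, for C8-S4, the two members are about the same in the mean share of their change in bond order that the two breaking bonds have made and the share of its change in bond order that C8-S4 has made, all at the transition state.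

How evenly do the two bonds change? The synchronicity at the transition state of the acetoxymethyl member, 0.87, is larger than that at the transition state of the 4-methoxyphenyl member, 0.71. And where on the path does each saddle point stand? The transition state is central in both members.

Where does each step end? The reaction energy in electronic energy between the separate, relaxed molecules of the two sides at ωB97M-V/def2-TZVP//B3LYP-D3(BJ)/def2-SVP in the gas phase for the 4-methoxyphenyl member, 18.9 kcal/mol, is higher than that for the acetoxymethyl member, 17.7 kcal/mol.

Does the share of C2-S4 go along with the barrier here?

In this pair the lower barrier in electronic energy above the reactant at its lowest located minimum at ωB97M-V/def2-TZVP//B3LYP-D3(BJ)/def2-SVP in the gas phase goes with the larger share of its change in bond order that C2-S4 has made at the transition state.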